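`C[N:9]=[CH2:6].N[CH:2]=[O:7]`

Student: When the imine and the formamide close up to a ring, what happens to the bonds along the way, and how high is the climb?

Tutor: Start with the ring of atoms in which the bonds change. It has four members: N9, C2, O7 and C6. In the imine `C[N:9]=[CH2:6]` the nitrogen N9 carries a methyl group and is drawn with a double bond to the methylene carbon C6. In the amide `N[CH:2]=[O:7]` the carbon C2 carries an amino group and a hydrogen, and is drawn with a double bond to O7. The product `C[N:9]1[CH:2](N)[O:7][CH2:6]1` is a four-membered ring in which all four of these atoms are linked by single bonds.

Reading the two drawings against each other gives the list of changes. N9-C2 forms. C6-O7 forms. C2-O7 drops to a single bond, and C6-N9 drops to a single bond. So two double bonds are given up and two single bonds are made, all within one ring of four atoms.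

That leaves several questions open. How many stages does the path have? Where on it does the transition state lie? How long are the two new bonds at points on either side of the top, and how high does the energy stand there? How high is the barrier?

Two conventions are needed for what comes next. For the bonds, bond orders are Wiberg bond orders in the IAO basis and charges are IAO charges. For the energies, what follows is electronic energy at B3LYP-D3(BJ)/def2-SVP in the gas phase wherever nothing else is named, with each barrier counted from the complex of the two partners.

On the number of stages, the calculation finds that the path has a single stage.

Now walk along the path from the reactant end, and keep your eye on the two contacts across the ring, nitrogen to carbon and carbon to oxygen. On the way up, 24% into the stretch of the path in which the bonds change, the electronic energy at B3LYP-D3(BJ)/def2-SVP in the gas phase stands at 41.0 kcal/mol above the complex of the two partners; N9-C2 is 2.23 Å long (bond order 0.09), C6-O7 is 1.98 Å long (0.17).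

The next thing to ask about is the top itself. According to the calculation, the transition state comes at 49% of the stretch of the path in which the bonds change, and judged by how far the bond changes have come, the transition state is central.

You may also ask at which place each new bond is midway through its change. The calculation gives that N9-C2 reaches half of its change at 57% of the stretch of the path in which the bonds change, and that C6-O7 reaches half of its change at 47% of that stretch.

Beyond the top, look at the same two contacts again, and read lengths and bond orders beside those of the point on the other side. On the product side, 74% into the stretch of the path in which the bonds change, the electronic energy at B3LYP-D3(BJ)/def2-SVP in the gas phase stands at 43.6 kcal/mol above the complex of the two partners; N9-C2 is 1.85 Å long (bond order 0.66), C6-O7 is 1.53 Å long (0.84).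

What remains is the height of the climb. The calculation gives a barrier of 55.0 kcal/mol in electronic energy above the complex of the two partners at B3LYP-D3(BJ)/def2-SVP in the gas phase. With the energy taken again on the same geometries, it gives a barrier of 52.9 kcal/mol in electronic energy above the complex of the two partners at ωB97M-V/def2-TZVP//B3LYP-D3(BJ)/def2-SVP in the gas phase.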